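`C1C[C:5](=[O+:7][O-:4])C1.CCCC[OH:1]>>CCCC[O:1][C:5]1([O:7][OH:4])CCC1`

`C1C[C:5](=[O+:7][O-:4])C1.C1CC1C[OH:1]>>C1C[C:5]([O:7][OH:4])([O:1]CC2CC2)C1`

The two reactions shown share their class: either one, taken from left to right as drawn, is an addition of the O-H bond of a single water or alcohol molecule across a carbonyl oxide, computed in the gas phase.

Both reactions share one left-hand partner, a carbonyl oxide whose central carbon belongs to a four-membered carbon ring. In this partner C5 carries a double bond to O7, and O7, with a formal positive charge, is joined to O4, with a formal negative charge. The second molecule on the left is a primary alcohol with the hydroxyl group O1-H1: straight-chain butanol in the propyl member, cyclopropylmethanol in the cyclopropyl member. The right-hand side of each reaction is a single neutral molecule in which C5 bears an alkoxy group through O1 and a hydroperoxy group through O7, with the former H1 now on O4. The new bonds are C5-O1 and O4-H1; O1-H1 is lost, C5-O7 drops to a single bond, and both formal charges are gone. The changed group is a propyl group, an open chain of three carbons, in the propyl member and a cyclopropyl group, a ring of three carbons, in the cyclopropyl member. On the left-hand side it stands on the methylene carbon bonded to O1, one atom away from O1. On the right-hand side it holds the same position, with O1 now linking that methylene carbon to C5.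

Only the level changes; the reaction energies stay electronic and in the gas phase; right-hand side less left-hand side, taken between the separate, relaxed molecules of the two sides: that is either member's reaction energy; which member has the lower, that is the more negative, reaction energy is said only for differences above 1.0 kcal/mol; the four numbers rest on the structures optimised at B3LYP-D3(BJ)/def2-SVP. At B3LYP-D3(BJ)/def2-SVP the reaction energy of the propyl member is -51.5 kcal/mol and that of the cyclopropyl member -52.0 kcal/mol; the two differ by 0.5 kcal/mol: too close to call. The reaction energies at ωB97M-V/def2-TZVP are -49.9 kcal/mol (the propyl member) and -51.1 kcal/mol (the cyclopropyl member): a difference of 1.2 kcal/mol, and the cyclopropyl member lies lower. The difference, the cyclopropyl member's reaction energy less the propyl member's, is itself a reaction energy: that of a formal exchange, the cyclopropyl member's reaction run forwards and the propyl member's run backwards. The propyl member's reaction energy shifts by +1.6 kcal/mol between B3LYP-D3(BJ)/def2-SVP and ωB97M-V/def2-TZVP; the cyclopropyl member's shifts by +0.9 kcal/mol; the difference between the two changes by 0.7 kcal/mol, from -0.5 kcal/mol to -1.2 kcal/mol. For this class the count runs over 156 pairs, which draw on 119 reactions: by size, reaction energies shift by 1.4 kcal/mol in the median and differences change by 1.1 kcal/mol; eight in ten differences change by no more than 1.8 kcal/mol; a lower member is named at B3LYP-D3(BJ)/def2-SVP in 99 pairs; at ωB97M-V/def2-TZVP that member stays lower in 85, gives way in 1, and the call is too close in 13; the pairs counted for the class include this pair. In the case of one more pair from this class, take the difference as it stands at B3LYP-D3(BJ)/def2-SVP and use that value at ωB97M-V/def2-TZVP: eight pairs out of ten stay within 1.8 kcal/mol; in 85 of the 99 ranked pairs the lower member stays the same; a difference changes by 1.1 kcal/mol in the median, a reaction energy on its own shifts by 1.4 kcal/mol: more, though not twice as much; the 1.8 kcal/mol reflects how the differences scatter, not how accurate either level is. The rule, applied to this pair, misses by 0.7 kcal/mol, within the 1.8 kcal/mol allowed; the call is too close at B3LYP-D3(BJ)/def2-SVP; at ωB97M-V/def2-TZVP the lower reaction energy belongs to the cyclopropyl member.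

How often such an estimate holds was counted on some computed cases of the class; for further cases it may hold less often.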